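`CC[C:2]#[N+:5][CH2-:9].CC(=O)O[CH:4]=[CH2:6]`

An ethyl group sits on C2 of `CC[C:2]#[N+:5][CH2-:9]`. C2 is triply bonded to N5, which bears the positive charge, and N5 in turn carries C9, a methylene end with the negative charge. In `CC(=O)O[CH:4]=[CH2:6]` the acetoxy group sits directly on C4, and C4 is doubly bonded to C6, a methylene end with two hydrogens and nothing else.

What do these two molecules make? The product as drawn is `CC[C:2]1=[N:5][CH2:9][CH2:6][C@H:4]1OC(C)=O`. There C2 is bonded to C4 and C9 to C6, so two bonds form, C2-C4 and C9-C6, while C2-N5 drops to a double bond and C4-C6 drops to a single bond. The ring of this molecule has five atoms, C2, N5, C9, C6 and C4, with the ethyl group still on C2 and the acetoxy group still on C4. The product is drawn with no formal charges. The step drawn here, read from left to right, is a 1,3-dipolar cycloaddition of a nitrile ylide to an alkene.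

How high is the climb in this step, and how far does that number differ from level to level? The saddle point and the minima on both sides were optimised at B3LYP-D3(BJ)/def2-SVP in the gas phase, and each other level is a single-point energy on those geometries. Here the level is B3LYP-D3(BJ)/def2-SVP in the gas phase, energies are told in electronic energy and a barrier is measured from the separated molecules, save where something else is named. What does the geometry's own level give for the climb to the saddle point? The calculation finds a barrier that comes to 1.7 kcal/mol in electronic energy above the separated molecules at B3LYP-D3(BJ)/def2-SVP in the gas phase.

Does the number depend on where the count starts? A second starting point lies on the way to the saddle point, and the step also has a barrier that comes to 9.4 kcal/mol in electronic energy above the complex of the two partners at B3LYP-D3(BJ)/def2-SVP in the gas phase. Counted from the complex of the two partners the barrier in electronic energy at B3LYP-D3(BJ)/def2-SVP in the gas phase is 7.7 kcal/mol higher than counted from the separated molecules. Keep basis-set superposition in mind: with a double-zeta basis, partners that sit close use each other's basis functions, so the complex and the saddle point both come out a few kcal/mol too low relative to the separated molecules.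

What do the other two levels give on the same geometries? The first of them yields a barrier that comes to 2.1 kcal/mol in electronic energy above the separated molecules at M06-2X/6-31G(d)//B3LYP-D3(BJ)/def2-SVP in the gas phase. The second yields a barrier that comes to 4.7 kcal/mol in electronic energy above the separated molecules at ωB97M-V/def2-TZVP//B3LYP-D3(BJ)/def2-SVP in the gas phase.

What about the two ends of the path, the open-chain partners on one side and the ring on the other? The geometry's own level has a reaction energy of -72.1 kcal/mol in electronic energy between the separate, relaxed molecules of the two sides at B3LYP-D3(BJ)/def2-SVP in the gas phase. The first of the other two levels has a reaction energy of -81.9 kcal/mol in electronic energy between the separate, relaxed molecules of the two sides at M06-2X/6-31G(d)//B3LYP-D3(BJ)/def2-SVP in the gas phase. The second has a reaction energy of -78.5 kcal/mol in electronic energy between the separate, relaxed molecules of the two sides at ωB97M-V/def2-TZVP//B3LYP-D3(BJ)/def2-SVP in the gas phase.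

How far from the geometry's own barrier does each of the other two stand?

Going from B3LYP-D3(BJ)/def2-SVP to M06-2X/6-31G(d)//B3LYP-D3(BJ)/def2-SVP, in electronic energy in the gas phase, moves the barrier, counted from the separated molecules, by 0.4 kcal/mol: the two values count as about the same. Going from B3LYP-D3(BJ)/def2-SVP to ωB97M-V/def2-TZVP//B3LYP-D3(BJ)/def2-SVP, in electronic energy in the gas phase, raises the barrier, counted from the separated molecules, by 3.0 kcal/mol.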